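`C[C:3](=[O:7])[CH:4]=[C:10]=[O:2].C[Si](C)(C)C[CH:6]=[O:1]>>C[Si](C)(C)C[C@H:6]1[O:7][C:3](C)=[CH:4][C:10](=[O:2])[O:1]1`

`C[C:3](=[O:7])[CH:4]=[C:10]=[O:2].N#Cc1cccc([CH:6]=[O:1])c1>>C[C:3]1=[CH:4][C:10](=[O:2])[O:1][C@H:6](c2cccc(C#N)c2)[O:7]1`

The two reactions shown share their class: either one, taken from left to right as drawn, is a [4+2] cycloaddition of an alpha-oxoketene with a carbonyl compound to a 1,3-dioxin-4-one.

One group separates the two structures: the group on C6. In the (trimethylsilyl)methyl member it is a methylene carbon carrying a silicon with three methyl groups; in the 3-cyanophenyl member it is a benzene ring carrying a cyano group. The left-hand side of each reaction holds two molecules, the same alpha-oxoketene and an aldehyde. In the ketene, C3 bears a methyl group and is double-bonded to O7, and C3 is joined to C4, which is double-bonded to C10, with O2 on the end of the chain. In the aldehyde, C6 is double-bonded to O1. The right-hand side holds one molecule, built around a six-membered ring with two oxygens in it.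

Two bonds are new on that side: O7-C6 and C10-O1. They close the ring, which runs C6, O7, C3, C4, C10, O1. No pair of bonded atoms comes apart. C3-C4 rises to a double bond. O7-C3, C4-C10 and C6-O1 each drop to a single bond.

The changed group sits directly on C6, an atom whose bonds change: on the aldehyde carbon at the left, on the ring carbon between O1 and O7 at the right. In the (trimethylsilyl)methyl member the methylene is bonded to C6, and the silicon stands one atom out from it. In the 3-cyanophenyl member a benzene carbon is bonded to C6, and the cyano group stands meta to that carbon.

Two reaction energies within 1.0 kcal/mol of each other are too close to call; otherwise the more negative one is named as the lower; the four numbers rest on the structures optimised at B3LYP-D3(BJ)/def2-SVP; both reaction energies are defined alike: the difference between the separate, relaxed molecules of the two sides, with the left-hand side subtracted; only the level changes; the reaction energies stay electronic and in the gas phase.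

The (trimethylsilyl)methyl member's reaction energy at B3LYP-D3(BJ)/def2-SVP amounts to -33.5 kcal/mol, the 3-cyanophenyl member's to -29.5 kcal/mol: a difference of 4.0 kcal/mol, and the (trimethylsilyl)methyl member lies lower.

For the reaction energy at B3LYP-D3(BJ)/def2-TZVP the calculation returns -25.5 kcal/mol for the (trimethylsilyl)methyl member and -22.3 kcal/mol for the 3-cyanophenyl member; the two differ by 3.2 kcal/mol, with the (trimethylsilyl)methyl member the lower.

The difference, the 3-cyanophenyl member's reaction energy less the (trimethylsilyl)methyl member's, is itself a reaction energy: that of a formal exchange, the 3-cyanophenyl member's reaction run forwards and the (trimethylsilyl)methyl member's run backwards.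

The shifts from B3LYP-D3(BJ)/def2-SVP to B3LYP-D3(BJ)/def2-TZVP are +8.0 kcal/mol (the (trimethylsilyl)methyl member) and +7.2 kcal/mol (the 3-cyanophenyl member); the difference was +4.0 kcal/mol and becomes +3.2 kcal/mol: a change of 0.8 kcal/mol.

For this class the count runs over 824 pairs, which draw on 468 reactions: signs aside, the median is 7.5 kcal/mol for a reaction energy's shift and 0.5 kcal/mol for a difference's change, and 1.0 kcal/mol bounds the change in eight pairs out of ten; of 551 pairs with a lower member at B3LYP-D3(BJ)/def2-SVP, that member is still the lower at B3LYP-D3(BJ)/def2-TZVP in 502, the other one in none, and the call is too close in 49; that count includes this pair.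

For a pair of the class that was not counted, estimate the difference at B3LYP-D3(BJ)/def2-TZVP by the one at B3LYP-D3(BJ)/def2-SVP; eight times out of ten the two lie within 1.0 kcal/mol; the lower member stays the lower in 502 of 551 pairs that can be ranked; for a single reaction energy the median shift is 7.5 kcal/mol, two times the difference's 0.5 kcal/mol or more; the 1.0 kcal/mol reflects how the differences scatter, not how accurate either level is.

Held against that rule, this pair's difference changes by 0.8 kcal/mol, within the rule's 1.0 kcal/mol; at B3LYP-D3(BJ)/def2-SVP as at B3LYP-D3(BJ)/def2-TZVP, the lower reaction energy belongs to the (trimethylsilyl)methyl member.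

How often such an estimate holds was counted on some computed cases of the class; for further cases it may hold less often.

With the geometries unchanged, a better level, ωB97M-V/def2-TZVP, gives reaction energies of -31.8 kcal/mol for the (trimethylsilyl)methyl member and -28.7 kcal/mol for the 3-cyanophenyl member.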